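Student: For `C/[N+:3]([CH2-:4])=[CH:9]\c1ccccc1.Br[C:1]#[CH:5]>>C[N:3]1[CH2:4][C:1](Br)=[CH:5][C@@H:9]1c1ccccc1`, how high is the barrier and what does the transition state look like?

Tutor: The forecaster pictured a negative charge shared between C4 and C9 through the positive nitrogen N3. Let us follow that thought patiently, but we need names for the molecules. As drawn, from left to right, this step is a 1,3-dipolar cycloaddition of an azomethine ylide to an alkyne. Partner A is `[CH2-:4]/[N+:3](C)=[CH:9]/c1ccccc1`, which bears N3, C4 and C9, and partner B is `[CH:5]#[C:1]Br`, which bears C1 and C5. Reading the drawing, two bonds form, C9-C5 and C4-C1, and they close a five-membered ring of N3, C4, C1, C5 and C9. C5-C1 is a triple bond in partner B and a double bond in the product, and C9-N3 is a double bond in partner A and a single bond in the product. C1 keeps the bromine, and C9 keeps the phenyl group.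

Now back to the reasoning from the structures. The forecaster reasoned that partner A would be the electron-rich partner with a high-lying filled orbital and that partner B would be a modestly activated acceptor. It expected the main interaction to run from the filled orbital of partner A into the empty orbital of partner B. It judged these additions to be intrinsically easy, and it reasoned that the entropic price would be paid mostly in forming the complex of the two partners. The climb from that complex should then be easy.

The forecaster expected the two forming bonds to differ. C4 should carry the larger share of the reacting orbital because the phenyl group on C9 should spread charge away from that carbon and shield it. C1 should be the more electrophilic carbon of the triple bond because the bromine on it should withdraw electrons. The forecaster reasoned that C4-C1 would be the shorter forming bond and that C9-C5 would be the longer one. The forecaster pictured both distances as still well beyond a formed bond, and it concluded that the transition state would be early.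

Now we open the calculation and take it item by item, beginning with the two new bonds at the saddle point. The optimised structure has a C9-C5 distance of 2.64 Å at the transition state, and the forecast of 2.40 Å for C9-C5 is 0.24 Å shorter than the calculated value. The other distance is a C4-C1 distance of 2.55 Å. The forecast of 2.25 Å for C4-C1 is 0.30 Å shorter than the calculated value. Side by side, C9-C5 at the transition state, 2.64 Å, is longer than C4-C1, 2.55 Å. For scale, the path ends with a C9-C5 distance of 1.51 Å at the product end of the path and a C4-C1 distance of 1.50 Å.

Next come the frontier orbitals of the two partners. Partner A has the HOMO of partner A at -4.3 eV at B3LYP-D3(BJ)/def2-SVP, and partner B has the LUMO of partner B at 0.0 eV at B3LYP-D3(BJ)/def2-SVP. Across the pair, the gap from the HOMO of partner A to the LUMO of partner B at B3LYP-D3(BJ)/def2-SVP, 4.3 eV, is smaller than the gap from the HOMO of partner B to the LUMO of partner A at B3LYP-D3(BJ)/def2-SVP, 6.3 eV.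

Energies are the next question. Energies are given in free energy (harmonic, 1 atm) at ωB97M-V/def2-TZVP//B3LYP-D3(BJ)/def2-SVP in the gas phase and a barrier is counted from the complex of the two partners, unless something else is named. Reaching the saddle point asks something of each molecule. Partner A needs 2.5 kcal/mol of electronic energy to distort partner A into its transition-state shape at B3LYP-D3(BJ)/def2-SVP in the gas phase. Partner B needs 5.3 kcal/mol of electronic energy to distort partner B into its transition-state shape at B3LYP-D3(BJ)/def2-SVP in the gas phase. Once they are distorted, the pair has an electronic interaction energy of -11.5 kcal/mol between the two distorted partners at the transition state at B3LYP-D3(BJ)/def2-SVP in the gas phase. The step as a whole comes with a reaction energy of -82.4 kcal/mol between the minima at the two ends of the path, in free energy (harmonic, 1 atm) at ωB97M-V/def2-TZVP//B3LYP-D3(BJ)/def2-SVP in the gas phase. The climb itself comes out as a 5.2 kcal/mol barrier above the complex of the two partners, in free energy (harmonic, 1 atm) at ωB97M-V/def2-TZVP//B3LYP-D3(BJ)/def2-SVP in the gas phase. The blind forecast of 14.0 kcal/mol for the barrier in free energy (harmonic, 1 atm) above the complex of the two partners at ωB97M-V/def2-TZVP//B3LYP-D3(BJ)/def2-SVP in the gas phase lies 8.8 kcal/mol over the calculated value.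

That leaves your question on the look of the transition state. The bond orders are of Wiberg's kind, in the IAO basis and the charges are IAO charges, at B3LYP-D3(BJ)/def2-SVP. The forming bonds show C9-C5 with a bond order of 0.14 at the transition state and C4-C1 with a bond order of 0.16. The bonds already in place show C9-N3 with a bond order of 1.30, C5-C1 with a bond order of 2.68 and C4-N3 with a bond order of 1.37. Charge moves between the molecules as well: partner A has given up 0.14 e of charge at the transition state, and partner B has taken up 0.14 e of charge at the transition state. Measured against the whole path, C9-C5 has made 13% of its change in bond order at the transition state, and C4-C1 has made 15% of its change in bond order. On average the two forming bonds stand at 14% of their change in bond order, with a synchronicity of 0.91 at the transition state. C4-C1 and C9-C5 are about equally far along at the transition state. Along the path the bonds change in one stage. The blind forecast that the transition state would be early holds: this is an early transition state.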